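`CC(=O)[C:7]#[N+:1][N-:3]C.C[Si](C)(C)[C:6]#[CH:4]`

Start with the ring of five atoms in which the bonds change, C7, N1, N3, C4 and C6, and find them in the reaction as drawn: `CC(=O)[C:7]#[N+:1][N-:3]C.C[Si](C)(C)[C:6]#[CH:4]>>CC(=O)[c:7]1[n:1][n:3](C)[cH:4][c:6]1[Si](C)(C)C`. The step drawn here, read from left to right, is a 1,3-dipolar cycloaddition of a nitrile imine to an alkyne.

Go through the left side with me. In the molecule with the acetyl group, C7 carries that group and is joined by a triple bond to N1. N1 bears the formal positive charge and is joined to N3, and N3 bears the formal negative charge and a methyl group. So three atoms of the ring sit in this molecule, as a chain with C7 and N3 at its two ends. In the alkyne, C6 carries the trimethylsilyl group and is joined by a triple bond to C4, and C4 carries the hydrogen. That gives you the other two atoms of the ring.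

Now read the right side. The same five atoms are closed into one ring, with the two nitrogens side by side, the acetyl group on C7, the methyl group on N3 and the trimethylsilyl group on C6. Two bonds form, C7-C6 and N3-C4, and each of them joins one molecule to the other. Those are the two bonds you will follow from here on.

You need two conventions for everything that comes next. The level is B3LYP-D3(BJ)/def2-SVP in the gas phase and the energies are given in electronic energy, unless something else is named; a barrier is counted from the complex of the two partners. The charges are IAO charges and the bond orders are of Wiberg's kind, in the IAO basis.

How high is the barrier you have to cross? The climb comes out as a barrier of 8.9 kcal/mol at B3LYP-D3(BJ)/def2-SVP in the gas phase, in electronic energy, above the complex of the two partners. Beside it stands a barrier of 10.8 kcal/mol at ωB97M-V/def2-TZVP//B3LYP-D3(BJ)/def2-SVP in the gas phase, in electronic energy, above the complex of the two partners.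

Where does the transition state lie? 21% of the stretch of the path in which the bonds change lies before the transition state.

And how far have the two new bonds come there? Early or late is judged here by the bond orders: on average the two forming bonds have come 14% of their way at the transition state (early under 40%, late over 60%), which makes it early; the place on the way, in per cent of the stretch, is a second measure. The path runs in one stage.

Now put your finger on C7 and C6, then on N3 and C4, and walk on along the path. At 51% of the stretch of the path in which the bonds change the electronic energy at B3LYP-D3(BJ)/def2-SVP in the gas phase is 4.2 kcal/mol below the complex of the two partners, with C7-C6 at 1.96 Å (bond order 0.66), N3-C4 at 2.15 Å (0.50).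

Stay with C7-C6 and N3-C4 for the next look. At 97% of that stretch the energy is -76.0 kcal/mol, with C7-C6 at 1.49 Å (bond order 1.21), N3-C4 at 1.50 Å (1.14).

From the point at 97% of that stretch the energy has 28.7 kcal/mol yet to fall to the minimum at the product end of the path. The calculation assigns the step a -104.7 kcal/mol reaction energy at B3LYP-D3(BJ)/def2-SVP in the gas phase, in electronic energy, between the minima at the two ends of the path.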